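I start at the gold. Here is the step: `[Au+:1]<-1(<-[C:4](c2c([NH2:2])ccc(-c3ccc(O)nn3)c2)#[C:3]1C)<-[P:5](C1CCCCC1)(C1CCCCC1)c1c(-c2c(OC)cccc2OC)cccc1>>[Au:1](<-[P:5](C1CCCCC1)(c1ccccc1-c1c(cccc1OC)OC)C1CCCCC1)[C:4]1c2cc(-c3nnc(cc3)O)ccc2[NH2+:2][C:3]=1C`

On Au1 I find P5 and the alkyne carbons C3 and C4, in a single side-on hold. In the starting complex Au1 carries a dimethoxybiphenylyl dicyclohexylphosphine. Now the alkyne. C4 carries an aryl ring and C3 carries a methyl group. N2 sits on that aryl ring, on the carbon beside the one bearing C4. A hydroxypyridazine ring hangs on the same aryl ring, opposite N2. A neural network potential named OrbMol v2 yielded both geometries and energies. What changes? In the drawing C3-N2 forms while Au1-C3 breaks. What happens here is the closure of a five-membered ring by a neighbouring heteroatom on a gold-bound alkyne. The system is a cation with one charge, treated without a counterion.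

The forecaster was given the drawing, the kind of step, the method and a note on the starting form, and no number. The forecaster reasoned that the biphenylyl arm shielded the gold and stayed clear of the forming bond, as attack came anti to the metal. It held that the gold had to slip from its side-on hold toward a sigma bond at C4 as N2 came in, with the aryl on C4 resisting a little and the methyl on C3 helping a little. It judged the ring closure strained, with the nitrogen tied to the arene plane while the alkyne bent. The nitrogen lone pair was partly conjugated with the ring, the electron-poor pyridazine para to it weakened it further, and it had to become an ammonium with nothing around to carry that charge. Against this, it weighed the strong activation of the alkyne by cationic gold and the spread of charge across the gas-phase ion. It settled on a moderate barrier and a saddle point early to central, with the new bond well short of formed and the slip largely complete.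

Now I turn to the calculation. OrbMol v2 aims to copy ωB97M-V/def2-TZVPD; a small network trained at this level on like steps corrected its electronic energies. The electronic energies hold no zero-point energy. Gas-phase electronic energy is meant, measured from the starting minimum. What does the step cost? I read a climb of 17.4 kcal/mol to the saddle point. The path was followed from a single initial conformer. For the barrier the forecast stood at 16.0 kcal/mol, 1.4 kcal/mol too low. Where does it finish? The end lies at 0.6 kcal/mol against the start, which counts as level.

Does the gold leave C3? Au1-C3 is 2.29 Å at the start, 2.84 Å at the saddle point and 3.12 Å at the end. The guess of 2.70 Å for Au1-C3 at the transition state was 0.14 Å too short. Where does the gold go? Au1-C4 is 2.30 Å at the start, 2.10 Å at the saddle and 2.06 Å at the end. At the transition state the angle Au1-C4-C3 comes to 113°; it is 74° at the start and 133° at the end. The angle P5-Au1-C4 is 170° at the saddle and 171° at the end. What does the alkyne do? At the start C4-C3 is 1.22 Å, at the transition state 1.26 Å, at the end 1.33 Å. How far has N2 come? At the saddle point C3-N2 is 2.26 Å, at the end 1.53 Å. The guess for C3-N2 at the transition state, 1.98 Å, lay 0.28 Å too short.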